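The bromo member is `O=[C:3]=[CH:5]Br.COC(C[CH:9]=[O:8])OC>>COC(C[C@@H:9]1[C@@H:5](Br)[C:3](=O)[O:8]1)OC`, and the methyl member is `C[CH:5]=[C:3]=O.COC(C[CH:9]=[O:8])OC>>COC(C[C@@H:9]1[C@@H:5](C)[C:3](=O)[O:8]1)OC`.

The two reactions drawn here belong to one class: read from left to right, each is a [2+2] cycloaddition of a ketene with a carbonyl compound to a beta-lactone.

What stays the same in both reactions is the aldehyde, `COC(C[CH:9]=[O:8])OC`: a short chain with the aldehyde carbon C9 and its oxygen O8 at one end, a carbon bearing two methoxy groups at the other, and one methylene between them. That acetal end takes no part in the bond changes as drawn. The other partner is a ketene in each case, with its carbonyl carbon C3 joined by a double bond to C5. In both reactions C5-C9 forms and C3-O8 forms, and these two new bonds join the partners. C5-C3 drops to a single bond, and C9-O8 drops to a single bond. The one group that changes sits on C5: the bromo member has a bromine there, `O=[C:3]=[CH:5]Br`, and the methyl member a methyl group, `C[CH:5]=[C:3]=O`. Besides that group, C5 carries one hydrogen. C5 is itself a reacting atom, one end of the new carbon-carbon bond. Each product, `COC(C[C@H:9]1[O:8][C:3](=O)[C@@H:5]1Br)OC` for the bromo member and `COC(C[C@H:9]1[O:8][C:3](=O)[C@@H:5]1C)OC` for the methyl member, holds a four-membered ring. That ring runs O8, C3, C5, C9, with the carbonyl oxygen still on C3, the changed group on C5 and the acetal chain on C9.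

Both members' barriers are counted from the separated molecules; the energies at both levels rest on the geometries optimised at B3LYP-D3(BJ)/def2-SVP; gaps of 1.0 kcal/mol or less are left uncalled; the barriers are told in electronic energy, in the gas phase. At M06-2X/def2-TZVP one finds a barrier of 17.6 kcal/mol for the bromo member and of 24.3 kcal/mol for the methyl member; the gap is 6.7 kcal/mol, and the lower barrier is the bromo member's. At ωB97M-V/def2-TZVP, the bromo member has a barrier of 16.3 kcal/mol and the methyl member one of 23.2 kcal/mol: the bromo member has the lower one, by 6.9 kcal/mol. The barriers move by -1.3 kcal/mol for the bromo member and by -1.1 kcal/mol for the methyl member between M06-2X/def2-TZVP and ωB97M-V/def2-TZVP; the gap between the two, counted as the methyl member's barrier less the bromo member's, changes from +6.7 kcal/mol to +6.9 kcal/mol, by 0.2 kcal/mol. Across 461 counted pairs of 357 reactions in this class, a single barrier moves by a median of 1.0 kcal/mol, the gap of a pair by a median of 0.2 kcal/mol, signs left aside; eight of ten gaps keep within 0.6 kcal/mol; where the gap is called at M06-2X/def2-TZVP, in 335 pairs, the order holds at ωB97M-V/def2-TZVP in 322, turns in none and is too close to call in 13; this pair is among those counted. Turning to a further pair of the class, the estimate of the gap at ωB97M-V/def2-TZVP is the gap at M06-2X/def2-TZVP, to within 0.6 kcal/mol in eight cases of ten; against a gap's 0.2 kcal/mol, a barrier's own median move is 1.0 kcal/mol: twice as much or more; none of these numbers says how accurate either level is. With 0.2 kcal/mol, the move of this pair's gap lies within the 0.6 kcal/mol that eight of ten keep; the pair's order holds: the bromo member has the lower barrier at M06-2X/def2-TZVP and at ωB97M-V/def2-TZVP.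

How often such an estimate holds was counted on some computed cases of the class; for further cases it may hold less often.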